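A: Start with the drawing, `Nc1c[nH]c([NH2:1])[cH:5]1`. It is a five-membered ring with one ring nitrogen that bears a hydrogen. Two amino groups hang on ring carbons. N1 is the nitrogen of the amino group on the carbon next to the ring nitrogen. C5 is the ring carbon between the two amino-bearing carbons, and it carries H5.

B: And the product?

A: The product is drawn as `NC1=[C:5]=C([NH3+:1])N[CH-]1`. H5 has moved. C5-H5 breaks and N1-H5 forms. N1 ends as an ammonium centre with a positive formal charge. C5 is drawn with two double bonds inside the ring, and another ring carbon carries the negative formal charge.

B: How many atoms take part in the transfer?

A: Four: C5, the carbon that bears N1, N1 itself and H5. The reacting atoms close a ring of four at the transition state.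

B: What would one expect from that alone?

A: The forecaster reasoned that a hydrogen passing through so tight a ring would pay dearly. It reasoned that the product, with separated charges and cumulated double bonds at C5, would lie well above the reactant. The forecaster judged that the donor groups on the ring would do nothing for a carbanion. It therefore expected a very high barrier and a late transition state close to the product.

B: And the sequence of the two bonds?

A: The forecaster thought that the poor geometry would keep the two changes from running in step, so that the break at carbon should lead. It expected a single saddle and a path in one stage.

B: Then set the conventions and walk along.

A: On the energies, what follows is electronic energy at B3LYP-D3(BJ)/def2-SVP in the gas phase wherever nothing else is named, with each barrier counted from the minimum at the reactant end of the path. On the bonds, by bond order is meant the Wiberg bond order in the IAO basis.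

B: Where is H5 once it hangs between carbon and nitrogen?

A: In the middle of the transfer, at 46% of the stretch of the path in which the bonds change the electronic energy at B3LYP-D3(BJ)/def2-SVP in the gas phase is 84.4 kcal/mol above the minimum at the reactant end of the path, with N1-H5 at 1.33 Å (bond order 0.39), C5-H5 at 1.55 Å (0.49).

B: Now look at the far end of the stretch, where H5 should belong to nitrogen.

A: There, at 94% of that stretch the energy is 83.3 kcal/mol, with N1-H5 at 1.07 Å (bond order 0.75), C5-H5 at 2.06 Å (0.12).

B: Where does the top lie between those two?

A: By the calculation, the transition state lies at 57% of the stretch of the path in which the bonds change. On its position: the blind forecast that the transition state would be late holds: judged by how far the bond changes have come, the transition state is late.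

B: Which bond moves first?

A: For the nitrogen side, N1-H5 reaches half of its change at 48% of the stretch of the path in which the bonds change. For the carbon side, C5-H5 reaches half of its change at 45% of that stretch. On the sequence: the blind forecast that C5-H5 would change before N1-H5 along the path does not hold: along the path C5-H5 and N1-H5 change together.

B: Is there any resting place on the way?

A: On the shape of the path: the forecast that the path would run in one stage holds: the path runs in one stage.

B: How high is the top?

A: The calculation gives a barrier of 86.6 kcal/mol in electronic energy above the minimum at the reactant end of the path at B3LYP-D3(BJ)/def2-SVP in the gas phase. With the second functional on the same geometries it gives a barrier of 85.9 kcal/mol in electronic energy above the minimum at the reactant end of the path at ωB97M-V/def2-TZVP//B3LYP-D3(BJ)/def2-SVP in the gas phase.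

B: And the guess on the height?

A: On that, the blind forecast of 65.0 kcal/mol for the barrier in electronic energy above the minimum at the reactant end of the path at B3LYP-D3(BJ)/def2-SVP in the gas phase came out 21.6 kcal/mol too low.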